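How high is the barrier in `O=C(c1cccc([C:7]#[N+:8][S-:1])c1)C(F)(F)F.Br[C:3]#[CH:9]>>O=C(c1cccc(-[c:7]2[n:8][s:1][c:3](Br)[cH:9]2)c1)C(F)(F)F`, and what does its transition state look like?

The forecaster reasoned from the sulfur end of the dipole: S1 should be large and soft with a diffuse lone pair. The forecaster argued that this should keep the new bond at S1 long at the transition state. Before we go further with that thought, let us put names on what it was looking at. As drawn, from left to right, this step is a 1,3-dipolar cycloaddition of a nitrile sulfide to an alkyne. Partner A is `O=C(c1cccc([C:7]#[N+:8][S-:1])c1)C(F)(F)F`, which bears S1, C7 and N8, and partner B is `[CH:9]#[C:3]Br`, which bears C3 and C9.

Now read the drawing slowly, atom by atom. In partner A, C7 carries the aryl ring, and that ring bears a trifluoroacetyl group. C7 is bonded to N8, and N8 is bonded to S1. Partner B is a two-carbon alkyne with bromine on C3 and hydrogen on C9. Two bonds form, C7-C9 and S1-C3. The product holds a five-membered ring in which nitrogen and sulfur are neighbours. Count the atoms of that ring for yourself: three come from partner A and two from partner B. Nothing in this reading needs a computer, and you can check each line against the structures.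

Let us go on with the forecaster, who still has only the drawing. The forecaster pictured the C7-C9 contact as the tighter of the two at the transition state. The forecaster judged partner A to be reactive. It reasoned that conjugation with the aryl ring and the loss of a straight C7-N8-S1 chain would cost some energy. It assumed that counting from a complex of the partners would add a little more. The forecaster inferred a single figure for the barrier from those items. The forecaster expected a strongly exothermic step, and it concluded that the transition state should be early. It thought that both new bonds should still be distant from their product lengths.

Now we open the calculation and take one question at a time, beginning with the distances at the saddle point. The optimised structure has C7-C9 at 2.33 Å at the transition state, set beside C7-C9 at 1.44 Å at the product end of the path. The blind forecast of 2.20 Å for C7-C9 at the transition state came out 0.13 Å too short, which counts as a hit. The second new contact comes next, with S1-C3 at 2.79 Å, set beside S1-C3 at 1.73 Å at the product end of the path. On the sulfur side, the blind forecast of 2.60 Å for S1-C3 at the transition state came out 0.19 Å too short.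

Distances are one question; the next is how much of each new bond exists at that point. The charges are IAO charges and the bond orders are of Wiberg's kind, in the IAO basis, at B3LYP-D3(BJ)/def2-SVP. For the two new bonds, the bond order of C7-C9 at the transition state, 0.22, and that of S1-C3, 0.20, are about the same. The multiple bonds that the partners bring along show C7-N8 with a bond order of 2.16 at the transition state and C9-C3 with a bond order of 2.61. A second way to ask is what share of its whole change each forming bond has made. Here C7-C9 has made 18% of its change in bond order, and S1-C3 has made 17% of its change in bond order. On average the two forming bonds stand at 17% of their change in bond order. The calculation also gives a synchronicity of 0.98 at the transition state. C7-C9 and S1-C3 are about equally far along at the transition state. As for the look of the saddle point, the blind forecast that the transition state would be early holds: this is an early transition state. Along the path the bonds change in one stage.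

You may also want to see the charge on the reacting ends. The calculation places -0.06 e on S1 at the reactant end of the path and 0.06 e on S1 at the transition state. The matching pair for the hydrogen-bearing alkyne carbon is -0.22 e on C9 at the reactant end of the path and -0.25 e on C9 at the transition state. Turning to the frontier orbitals of the two partners, the gap from the HOMO of partner A to the LUMO of partner B at B3LYP-D3(BJ)/def2-SVP, 6.1 eV, is larger than the gap from the HOMO of partner B to the LUMO of partner A at B3LYP-D3(BJ)/def2-SVP, 4.4 eV.

That leaves the energies, which is where your question began. Energies are given in electronic energy at ωB97M-V/def2-TZVP//B3LYP-D3(BJ)/def2-SVP in the gas phase, unless something else is named, and a barrier is counted from the complex of the two partners. The whole step comes to a -88.7 kcal/mol reaction energy in electronic energy between the minima at the two ends of the path at ωB97M-V/def2-TZVP//B3LYP-D3(BJ)/def2-SVP in the gas phase. For the effect of a surrounding medium, going from the gas phase to the SMD (solvation model based on density) continuum model of acetonitrile at B3LYP-D3(BJ)/def2-SVP, in electronic energy, raises the barrier, counted from the separated molecules, by 1.8 kcal/mol. Likewise, going from the gas phase to the SMD (solvation model based on density) continuum model of toluene at B3LYP-D3(BJ)/def2-SVP, in electronic energy, raises the barrier, counted from the separated molecules, by 1.4 kcal/mol. Now the height of the climb itself: on the geometries optimised at B3LYP-D3(BJ)/def2-SVP, the saddle point's and those of the minima on both sides, the barrier in electronic energy above the complex of the two partners in the gas phase comes to 13.7 kcal/mol at B3LYP-D3(BJ)/def2-SVP, 14.2 kcal/mol at B3LYP/6-31G(d), 14.3 kcal/mol at B3LYP-D3(BJ)/def2-TZVP, 17.1 kcal/mol at ωB97X-D/def2-TZVP and 15.7 kcal/mol at ωB97M-V/def2-TZVP. The blind forecast of 14.0 kcal/mol for the barrier in electronic energy above the complex of the two partners at ωB97M-V/def2-TZVP//B3LYP-D3(BJ)/def2-SVP in the gas phase came out 1.7 kcal/mol too low, which counts as a hit.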